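`CCCC[C:9](c1c[nH]c2ccccc2c1=O)=[O:6].[FeH2:5]<-1<-2(<-[P:2](CC[NH:8]1CC[P:3]2(C)C)(C)C)<-[C-]#[O+]`

Two hydrides, H5a and H5b, sit directly on Fe5 in this iron dihydride, drawn here with its ketone partner, a quinolone: `CCCC[C:9](c1c[nH]c2ccccc2c1=O)=[O:6].[FeH2:5]<-1<-2(<-[P:2](CC[NH:8]1CC[P:3]2(C)C)(C)C)<-[C-]#[O+]>>CCCC[C@@H:9](c1c[nH]c2ccccc2c1=O)[O-:6].[FeH+:5]<-1<-2(<-[C-]#[O+])<-[P:2](C)(C)CC[NH:8]2CC[P:3]1(C)C`. The ligands on Fe5 at the start include carbon monoxide and an amine pincer with two dimethylphosphino arms. In the partner, C9 is bonded to O6, to a butyl chain and to a ring carbon of the quinolone. At the start the two drawn molecules make up a single complex. The step is a hydride transfer from iron to a carbonyl carbon, which gives an ion pair. As the drawing has it, C9-H5b forms, and Fe5-H5b breaks. The structures and energies come from OrbMol v2, a neural network potential. All three points were computed with paired spins, as a singlet.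

The forecaster was given the drawing, the kind of step, the method and a note on the starting form, and no number. The forecaster took H5b to lie opposite H5a and reasoned that two strong donors across the metal left it unusually loose, with the methyl-bearing phosphino arms adding electron density and leaving the metal open, while the single carbon monoxide withdrew too little to tame it. At C9 it weighed the push of electron density from the quinolone ring against the pull of the neighbouring ring carbonyl, and it judged the ketone only slightly less electrophilic. It pictured H8 holding O6 at the start and tightening its grip as charge built, an outer-sphere delivery with bifunctional help, and it looked for a modest barrier, as little reorganisation seemed needed beyond the approach of H5b. Separating charge in the gas phase looked costly, yet the ions stayed in contact and the alkoxide was held by H8, so it judged the step mildly uphill, with the saddle late in energy, despite the unfilled site on the cation. That uphill character argued against a very early geometry, though it still thought Fe5-H5b needed only a modest stretch while C9-H5b stayed long at the saddle.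

C9-H5b is 1.61 Å in the transition structure, and the forecast of 1.68 Å for C9-H5b at the saddle proved 0.07 Å too long. Fe5-H5b stands at 1.68 Å at the saddle point, and the guess for Fe5-H5b at the saddle point, 1.66 Å, was 0.02 Å too short. O6···H8 comes to 2.32 Å at the saddle, and N8-H8 is 1.02 Å in the transition structure. At the saddle point O6-C9 reads 1.25 Å, and Fe5-H5a is 1.54 Å in the transition structure. Fe5-P2 measures 2.22 Å at the transition state, and Fe5-P3 stands at 2.18 Å at the transition state. No bond lengths are given for the start and the end, as too few were checked. H8 stays on N8, and at the end it holds O6 in an ion pair, and its own move was not followed. At the end H5b still bridges to Fe5, although the drawing gives no bond. OrbMol v2 was fitted to ωB97M-V/def2-TZVPD, and a small network trained at that level on similar steps corrected its electronic energies. The electronic energies contain no zero-point energy, while a hydrogen moves in this step. Barriers are counted from the starting minimum, in gas-phase electronic energy. This step has an activation barrier of 11.9 kcal/mol. A single arrangement and conformer of the partners was followed, and a lower one may exist. The guess of 10.0 kcal/mol for the barrier ended up 1.9 kcal/mol too low. The step ends 7.5 kcal/mol above its start, and the guess for the end minus the start, 4.0 kcal/mol, proved 3.5 kcal/mol too low.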